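`[Au+:5]<-1(<-[P:3](C(C)(C)C)(C(C)(C)C)C)<-[C:1](#[C:4]1c1c(ccc(S[C@H]2[C@H](O)[C@@H](O)[C@H]([C@H](O)CO)O2)c1)[NH2:2])C`

Next to Au5 sit P3 and the alkyne carbons C1 and C4, held side-on. The step runs as follows: `[Au+:5]<-1(<-[P:3](C(C)(C)C)(C(C)(C)C)C)<-[C:1](#[C:4]1c1c(ccc(S[C@H]2[C@H](O)[C@@H](O)[C@H]([C@H](O)CO)O2)c1)[NH2:2])C>>[Au:5]([C:4]1=[C:1](C)[NH2+:2]c2ccc(S[C@@H]3O[C@H]([C@@H]([C@H]3O)O)[C@@H](CO)O)cc12)<-[P:3](C(C)(C)C)(C(C)(C)C)C`. The ligands on Au5 at the start include di-tert-butylmethylphosphine. C1 carries a methyl group, while C4 is bonded to an aromatic ring whose adjacent carbon holds the amino nitrogen N2, and a thioether on that ring leads to a sugar. What happens here is the closure of a five-membered ring by a neighbouring heteroatom on a gold-bound alkyne. In the drawing C1-N2 forms while Au5-C1 breaks. Behind the energies and structures stands the neural network potential OrbMol v2. The system is a cation with one charge, taken without a counterion.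

The forecaster saw the drawing, the kind of step, the method and a note on the starting form, but no number. The forecaster placed the metal between C1 and C4 and judged that the electron-rich phosphine on P3 tempered the pull on the alkyne while encouraging slippage towards a single gold-carbon bond at C4. The methyl group on C1 seemed to make that carbon the natural site of attack, by stabilising positive charge there, at the cost of slight crowding. N2, an aniline nitrogen of moderate basicity with its lone pair partly shared with the ring, had to reach C1 through an endo geometry that bent the alkyne and turned the amine out of conjugation, and the forecaster therefore looked for a real barrier, not a free closure. The forecaster judged the remote sugar of little weight beyond a faint influence through the thioether donor. The forecaster set a new carbon-nitrogen sigma bond and a firm vinyl-gold bond against the lost alkyne pi bond and a charge localised on an ammonium that could not shed a proton, and judged the step moderately downhill. The forecaster reasoned that an exothermic but strained step placed the saddle point early to central, with the bond from N2 to C1 still well short of formed and gold largely slipped onto C4.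

OrbMol v2 approximates ωB97M-V/def2-TZVPD; a small network trained at that level on similar steps corrected the electronic energies. The electronic energies hold no zero-point energy. Numbers mean gas-phase electronic energy, counted from the first minimum, except where stated. The closure passes over a 13.4 kcal/mol barrier in electronic energy. A single initial conformer lies behind the barrier. The guess for the barrier in electronic energy, 14.0 kcal/mol, was 0.6 kcal/mol too high. Counted from the start, the final form is 6.1 kcal/mol lower in electronic energy. The guess for the end minus the start in electronic energy, -9.0 kcal/mol, turned out 2.9 kcal/mol too low. The second minimum faces a return barrier of 19.5 kcal/mol in electronic energy. The closure requires 14.2 kcal/mol as the free energy of activation at 298 K and one atmosphere (low modes after Grimme). Thermal terms come from the uncorrected potential. In free energy at 298 K, the end minus the start is -1.5 kcal/mol.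

C1-N2 goes from 2.30 Å in the transition state to 1.52 Å in the second minimum. The guess of 2.03 Å for C1-N2 at the saddle point proved 0.27 Å too short. Au5-C1 is 2.75 Å at the transition state, against 2.30 Å in the first minimum and 3.08 Å in the second minimum. For Au5-C1 at the saddle point the guess was 2.70 Å, 0.05 Å too short. Au5-C4 reads 2.11 Å in the transition state, against 2.27 Å in the first minimum and 2.06 Å in the second minimum. At the transition state C4-C1 comes to 1.26 Å; it is 1.23 Å in the first minimum and 1.33 Å in the second minimum. The angle Au5-C4-C1 passes from 76° through 107° in the transition state to 129°. The angle P3-Au5-C4 is 173° at the saddle point and 177° in the second minimum.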